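We have two molecules on the board, and we start with what sits on the reacting atoms: `C[C:2](O)=[C:4](C)C.N[CH:7]=[O:8]>>C[C@@:2]1(O)[C@@H:7](N)[O:8][C:4]1(C)C`. On the left, C2 and C4 share a double bond; C2 carries a methyl group and a hydroxyl group, and C4 carries two methyl groups. In the second molecule, C7 carries an amino group and a hydrogen, and it is double-bonded to O8. Reading across to the right, C2-C7 forms and C4-O8 forms, so a four-membered ring closes through C2, C7, O8 and C4. C2-C4 drops to a single bond, and so does C7-O8.

At the saddle point, the reacting atoms form a ring of four atoms. That saddle point and the minima on both sides were optimised at B3LYP-D3(BJ)/def2-SVP, and every other level here is a single point on those geometries. We have two questions to put. How high is this barrier? And how far does its number differ from one level to the next?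

Energies are given in electronic energy at B3LYP-D3(BJ)/def2-SVP in the gas phase, unless something else is named, and a barrier is counted from the separated molecules. For the geometry's own level, the calculation gives a 53.1 kcal/mol barrier in electronic energy above the separated molecules at B3LYP-D3(BJ)/def2-SVP in the gas phase.

Now we turn to the single points on those geometries. The first of them yields a 56.4 kcal/mol barrier in electronic energy above the separated molecules at M06-2X/def2-TZVP//B3LYP-D3(BJ)/def2-SVP in the gas phase. For the second, we write down a 54.1 kcal/mol barrier in electronic energy above the separated molecules at ωB97M-V/def2-TZVP//B3LYP-D3(BJ)/def2-SVP in the gas phase.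

Next on the board comes the shift against the geometry's own level, taken for the first single point. Going from B3LYP-D3(BJ)/def2-SVP to M06-2X/def2-TZVP//B3LYP-D3(BJ)/def2-SVP, in electronic energy in the gas phase, raises the barrier, counted from the separated molecules, by 3.3 kcal/mol.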